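`CC[N+:3]([BH-:9](C)C)=[C:7](C)C>>CC[N:3]([B:9](C)C)[CH:7](C)C`

`C[BH-:9](C)[N+:3](C(F)F)=[C:7](C)C>>C[B:9](C)[N:3](C(F)F)[CH:7](C)C`

As drawn, from left to right, either reaction is a hydride shift from boron to carbon in the Lewis adduct of a borane and an imine.

The single change between the two structures is the group on N3: an ethyl group in the ethyl member, a difluoromethyl group in the difluoromethyl member, whose one carbon bears two fluorines and a hydrogen. Every other atom is alike in the two. Each reactant has boron B9 carrying two methyl groups and the hydrogen H9. N3 is bonded to B9 and joined by a double bond to C7, which bears two methyl groups of its own. As drawn, N3 has a formal plus charge and B9 a formal minus charge. In both reactions the B9-H9 bond breaks and the H9-C7 bond forms, while C7-N3 drops to a single bond. N3 stays attached to B9 on both sides of the arrow. The changed group sits on N3, the atom between B9 and C7, directly next to both atoms that exchange H9, and none of its own bonds forms or breaks. Each product is neutral as drawn: N3 carries the dimethylboryl unit at B9, an isopropyl group built on C7, which now holds the former H9, and the ethyl or difluoromethyl group.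

Which barrier is the lower is said only for gaps over 1.0 kcal/mol; both kinds of energy are computed on one set of geometries, optimised at B3LYP-D3(BJ)/def2-SVP, with the harmonic frequencies from there; either member's barrier starts from the reactant at its lowest located minimum; the numbers compared are barriers at B3LYP-D3(BJ)/def2-SVP in the gas phase; for the free energies every molecule counts as an ideal gas at 1 atm and 298.15 K.

The ethyl member comes to a barrier of 25.6 kcal/mol in electronic energy, the difluoromethyl member to one of 20.7 kcal/mol: the two lie 4.9 kcal/mol apart, and the difluoromethyl member has the lower barrier.

The ethyl member's barrier stands at 24.7 kcal/mol and the difluoromethyl member's at 20.9 kcal/mol in free energy; between the two lies a gap of 3.8 kcal/mol, the difluoromethyl member being the lower.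

With the change of the kind of energy the ethyl member's barrier moves by -0.9 kcal/mol and the difluoromethyl member's by +0.2 kcal/mol; the difluoromethyl member's barrier less the ethyl member's makes a gap of -4.9 kcal/mol before the change and of -3.8 kcal/mol after, a move of 1.1 kcal/mol.

Over 130 counted pairs, made of 95 reactions of this class, the median size of a barrier's move is 0.8 kcal/mol, that of a gap's move 0.6 kcal/mol; 1.3 kcal/mol or less is the move of eight gaps in ten; of the 83 pairs whose gap is called in electronic energy, the order in free energy is the same in 74, the reverse in none and too close to call in 9; the count takes in this pair too.

With a further pair of the class in view, the gap in free energy is usually found within 1.3 kcal/mol of the gap in electronic energy; against a gap's 0.6 kcal/mol, a barrier's own median move is 0.8 kcal/mol: more, but not twice as much; what is counted is what the change of the kind of energy does to a pair's gap, not the error of the harmonic treatment.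

For this pair the gap's move is 1.1 kcal/mol: within the 1.3 kcal/mol that covers eight cases of ten; the order of the two holds, with the difluoromethyl member the lower in electronic energy as in free energy.

How often such an estimate holds was counted on some computed cases of the class; for further cases it may hold less often.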